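Bonds to sort out in `[CH:2]#[CH:6].FC(F)O[BH:9]OC(F)F>>FC(F)O[B:9](OC(F)F)[CH:2]=[CH2:6]`: C2-B9 and C6-H9 have to be made, and B9-H9 has to be broken. The step drawn here, read from left to right, is a hydroboration of an alkyne by a free monomeric borane, boron and hydrogen adding to one side over four centres. The alkyne is `[CH:2]#[CH:6]`, plain acetylene: C2 and C6 are joined by a triple bond, with one hydrogen on each carbon and nothing else, so the two carbons are alike as drawn and only the labels tell me which one takes boron. The borane is `FC(F)O[BH:9]OC(F)F`. Its B9 has three neighbours: H9 and two oxygens, each oxygen belonging to a difluoromethoxy group, whose carbon holds two fluorines and a hydrogen. Both molecules are neutral as drawn, with no formal charge on any atom. The four centres to keep track of are C2, C6, B9 and H9. Two molecules go in and one comes out, with no atom lost. The product `[CH2:6]=[CH:2][B:9](OC(F)F)OC(F)F` carries a vinyl group on B9: C2 now bears boron beside its own hydrogen, C6 bears the former H9 beside its own hydrogen, and C2-C6 is a double bond. Measured from the separated molecules, the two barriers share one level, B3LYP-D3(BJ)/def2-SVP in the gas phase, which also gave geometries and harmonic frequencies; in this class two molecules meet at the saddle point. At absolute zero the vibrations still hold energy, the zero-point energy; its change up to the saddle point corrects the electronic barrier. This step's barrier is 18.4 kcal/mol in electronic energy and 19.0 kcal/mol with zero-point energy: a correction of +0.6 kcal/mol. In the 76 steps counted for this class the median correction is +1.8 kcal/mol, four in five from +0.1 kcal/mol to +2.2 kcal/mol; this step's correction lies inside that range. Adding 1.8 kcal/mol to the electronic barrier of each of these steps gave the one with zero-point energy to within 1.7 kcal/mol in at least four cases in five: the margin to keep. On this step the rule predicts 20.2 kcal/mol, the calculation finds 19.0 kcal/mol, 1.2 kcal/mol away, inside the margin.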